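Exam question: describe how the reaction `C[C:7](C)=[C:6]=O.C[C:8]#[C:3]C#N>>C[C:7]1(C)[C:6](=O)[C:8](C)=[C:3]1C#N` runs along its path, from the reactant end to the product end, and say where its transition state lies and how the changes in its bonds are ordered.

Answer. Begin with the groups on the reacting atoms. In the ketene `C[C:7](C)=[C:6]=O`, C7 carries two methyl groups and a double bond to C6, and C6 carries a double bond to the oxygen atom. In the alkyne `C[C:8]#[C:3]C#N`, C8 carries a methyl group, C3 carries the cyano group, and a triple bond joins C8 to C3. Each alkyne carbon thus bears one group, and the two ends of the alkyne differ. The two ends of the reacting double bond of the ketene differ as well: C7 bears the methyl groups, and C6 bears the oxygen atom.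

The step drawn here, read from left to right, is a [2+2] cycloaddition of a ketene with an alkyne to a cyclobutenone.

Comparing the two sides of the drawing, two bonds form: C7-C3 and C6-C8. C7-C6 drops to a single bond, and C8-C3 goes from a triple bond to a double bond. C6 keeps its oxygen atom as a carbonyl group, the cyano group stays on C3, one methyl group stays on C8, and two methyl groups stay on C7. The product `C[C:8]1=[C:3](C#N)[C:7](C)(C)[C:6]1=O` holds a four-membered ring. Going round that ring, one meets C7, C6, C8 and C3. What remains open is the place of the transition state and the ordering of the bond changes, and for these the path has to be followed.

Barriers are counted from the complex of the two partners; unless something else is named they are given in electronic energy, in the gas phase, at B3LYP-D3(BJ)/def2-SVP. Bond orders are Wiberg bond orders in the IAO basis and charges are IAO charges. The path runs in two stages through a single transition state, with no minimum between them.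

Where does the transition state lie? The transition state comes at 15% of the stretch of the path in which the bonds change. The pairs to look at there are C7 with C3 and C6 with C8: 15% into the stretch of the path in which the bonds change, the electronic energy at B3LYP-D3(BJ)/def2-SVP in the gas phase stands at 28.4 kcal/mol above the complex of the two partners; C7-C3 is 2.92 Å long (bond order 0.13), C6-C8 is 1.80 Å long (0.50). The step has a barrier of 28.4 kcal/mol in electronic energy above the complex of the two partners at B3LYP-D3(BJ)/def2-SVP in the gas phase. Beside it stands a barrier of 35.3 kcal/mol in electronic energy above the complex of the two partners at ωB97M-V/def2-TZVP//B3LYP-D3(BJ)/def2-SVP in the gas phase.

Which of the two new bonds has come further at that saddle point? At the transition state, C6-C8 is further along than C7-C3. And how far have the bond changes come there? Judged by how far the bond changes have come at the transition state, 32% on average (under 40% early, over 60% late), the transition state is early; the per cent of the stretch says where it lies on the way, which is another measure.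

Do C7-C3 and C6-C8 form together or one after the other? Along the path C7-C3 lags behind C6-C8. At what point of the path does each of them reach the middle of its change? C6-C8 reaches half of its change at 15% of the stretch of the path in which the bonds change, and C7-C3 reaches half of its change at 69% of that stretch.

The same pairs, C7 with C3 and C6 with C8, are the ones to look at again: 99% into the stretch of the path in which the bonds change, the electronic energy at B3LYP-D3(BJ)/def2-SVP in the gas phase stands at 10.0 kcal/mol below the complex of the two partners; C7-C3 is 1.69 Å long (bond order 0.85), C6-C8 is 1.49 Å long (0.98). At 99% of that stretch the path is not yet at its end: the energy there lies 26.5 kcal/mol above the minimum at the product end of the path. The calculation finds a reaction energy in electronic energy between the minima at the two ends of the path at B3LYP-D3(BJ)/def2-SVP in the gas phase that comes to -36.5 kcal/mol.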